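The exam question: trace the step below from the reactant end to the product end, and say where its transition state lies, how high it is and how the new bonds stand there.

In `CC(C)/[CH:3]=[S+:1]/[O-:8].C[C:5](C1CC1)=[CH2:6]>>CC(C)[C@H:3]1[S:1][O:8][C@:5](C)(C2CC2)[CH2:6]1`, C3 carries an isopropyl group and one hydrogen and is double-bonded to S1, and S1 carries O8. As drawn, S1 bears the formal positive charge and O8 the formal negative charge. The alkene `[CH2:6]=[C:5](C)C1CC1` has its double bond between C5 and C6. C5 carries a methyl group and a cyclopropyl group, and C6 is a methylene end. The step drawn here, read from left to right, is a 1,3-dipolar cycloaddition of a sulfine (a thiocarbonyl oxide) to an alkene.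

The product `CC(C)[C@@H:3]1[CH2:6][C@@:5](C)(C2CC2)[O:8][S:1]1` has a five-membered ring with one sulfur, one oxygen and three carbons. Two bonds form, C3-C6 and O8-C5. C3-S1 drops to a single bond, and C6-C5 drops to a single bond. The methylene end C6 is therefore bonded to C3 in the product, and O8 is bonded to C5, the carbon with the methyl and cyclopropyl groups. In the ring, S1 stands between C3 and O8, and C6 stands between C3 and C5. The isopropyl group stays on C3, and the cyclopropyl ring stays as drawn. The product as drawn is neutral at every atom.

The path itself comes next, in energies and bond orders. Unless something else is named, an energy here is an electronic energy at B3LYP-D3(BJ)/def2-SVP in the gas phase, and a barrier is counted from the complex of the two partners. Bond orders are Wiberg bond orders in the IAO basis and charges are IAO charges. The distances to watch are C3-C6 and O8-C5. In the calculation, at 25% of the stretch of the path in which the bonds change the electronic energy at B3LYP-D3(BJ)/def2-SVP in the gas phase is 12.5 kcal/mol above the complex of the two partners, with C3-C6 at 2.40 Å (bond order 0.19), O8-C5 at 2.54 Å (0.10).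

Where does the transition state lie? The transition state comes at 40% of the stretch of the path in which the bonds change, and judged by how far the bond changes have come, the transition state is early.

How high is the transition state? The calculation finds a 14.6 kcal/mol barrier in electronic energy above the complex of the two partners at B3LYP-D3(BJ)/def2-SVP in the gas phase. Beside it stands a 21.5 kcal/mol barrier in electronic energy above the complex of the two partners at ωB97M-V/def2-TZVP//B3LYP-D3(BJ)/def2-SVP in the gas phase.

Which of the two new bonds has come further at the transition state? At the transition state, C3-C6 is further along than O8-C5.

How many stages does the path have? The path runs in one stage.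

The next look goes to C3-C6 and O8-C5 again. Next on the computed path, at 51% of the stretch of the path in which the bonds change the electronic energy at B3LYP-D3(BJ)/def2-SVP in the gas phase is 13.0 kcal/mol above the complex of the two partners, with C3-C6 at 2.02 Å (bond order 0.59), O8-C5 at 2.28 Å (0.32).

At 51% of that stretch the path is not yet at its end: the energy there lies 48.2 kcal/mol above the minimum at the product end of the path. The path has a reaction energy in electronic energy between the minima at the two ends of the path at B3LYP-D3(BJ)/def2-SVP in the gas phase that comes to -35.2 kcal/mol. A basis as small as def2-SVP describes oxidised sulfur poorly. This step's reaction energy is better taken from ωB97M-V/def2-TZVP, which on the same geometries gives -30.7 kcal/mol.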